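Which bonds are made and broken in `CO[C:7]1=[CH:10][C@@H:1]2[C:4](=O)[O:3][C@H:6]1[C:8](C)=[C:11]2SC>>CO[c:7]1[cH:10][cH:1][c:11](SC)[c:8](C)[cH:6]1.O=[C:4]=[O:3]`, and what does each side of the step contain?

As drawn, from left to right, this step is a retro-Diels-Alder loss of carbon dioxide from the bicyclic adduct of a 2-pyrone and an alkyne.

Two bonds have to be broken, C1-C4 and C6-O3, and no bond between previously unbonded atoms has to be made. The reactant `CO[C:7]1=[CH:10][C@@H:1]2[C:4](=O)[O:3][C@H:6]1[C:8](C)=[C:11]2SC` is a single bicyclic molecule in which three bridges of two atoms each join the bridgehead carbons C1 and C6. One bridge is O3-C4; C4 is a carbonyl carbon, so this bridge is part of a cyclic ester. The other two bridges are C10-C7 and C11-C8, each drawn as a carbon-carbon double bond. Each bridgehead carbon carries one hydrogen. Once C1-C4 and C6-O3 are gone, C4 and O3 leave as carbon dioxide, `O=[C:4]=[O:3]`, and O3-C4 rises to a double bond beside the carbonyl bond that C4 already has. The carbons C7, C10, C1, C11, C8 and C6 make up the benzene ring of `CO[c:7]1[cH:10][cH:1][c:11](SC)[c:8](C)[cH:6]1`. In that ring C1-C10, C1-C11, C7-C6 and C6-C8, drawn single in the reactant, gain double-bond character, and C10-C7 and C11-C8, drawn double in the reactant, become ring bonds of that same kind. The ring bears a methoxy group on C7, a methyl group on C8 and a methylthio group on C11.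

Throughout this class one molecule becomes two; both reaction energies are taken between the separate, relaxed molecules of the two sides, the reactant side's energy being taken off the product side's; everything here is at B3LYP-D3(BJ)/def2-SVP in the gas phase, the geometries and harmonic frequencies too. The electronic reaction energy of this step, -42.2 kcal/mol, becomes -44.5 kcal/mol with zero-point energy: the correction amounts to -2.3 kcal/mol. The correction is a change in zero-point energy, the energy that every vibration keeps even at absolute zero: where one molecule splits, some of its vibrations turn into translation and rotation of the two parts, which takes from the product side's zero-point energy. Whatever the class, over 8,144 computed steps in which one molecule becomes two, the largest with 24 non-hydrogen atoms, -3.8 kcal/mol is the median correction, and from -5.0 kcal/mol to -2.4 kcal/mol lie four in five; for a step whose class is not counted, that gives: electronic reaction energy less 3.8 kcal/mol, margin 1.4 kcal/mol. Set apart as this class, 367 counted steps show a median correction of -2.1 kcal/mol, with -2.4 kcal/mol to -1.6 kcal/mol for four in five; the step told here stands inside that range. Knowing the class sharpens the estimate: take 2.1 kcal/mol off the electronic reaction energy of a further step to reach the one with zero-point energy, margin 0.5 kcal/mol, as far as that range reaches from the median; it is the correction's spread that the margin measures: how accurate the reaction energy is at this level is another matter. On this step, by the count of molecules alone, -42.2 kcal/mol less 3.8 kcal/mol gives -46.0 kcal/mol, 1.5 kcal/mol from the computed -44.5 kcal/mol: outside the count's margin of 1.4 kcal/mol. By the class's rule the estimate is -42.2 kcal/mol less 2.1 kcal/mol, or -44.3 kcal/mol: a gap of 0.2 kcal/mol to the computed -44.5 kcal/mol, inside that rule's margin of 0.5 kcal/mol; on this step the class's rule is the closer of the two.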